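Before any number, what do the drawings say? The reactant `C1CC1[C:7]1=[CH:4][CH:5]=[CH:3]C[CH2:1]1` is a six-membered ring that carries a cyclopropyl group on C7. C7 is double-bonded to C4, C5 is double-bonded to C3, and C4-C5 is the single bond that joins the two double bonds. C1 is a saturated ring carbon next to C7 and holds H1. One further methylene group links C1 to C3 and takes no part.

In the product `C1CC1[C:7]1=[CH:1]C[CH2:3][CH:5]=[CH:4]1` the former H1 sits on C3. So H1-C1 breaks and H1-C3 forms. C1-C7 rises to a double bond, and so does C4-C5. C7-C4 drops to a single bond, and so does C5-C3. The cyclopropyl group stays on C7 throughout, and C7 is part of a double bond on both sides of the arrow.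

What has to be fixed before a barrier means anything? The convention comes next: what follows is electronic energy at B3LYP-D3(BJ)/def2-SVP in the gas phase wherever nothing else is named, with each barrier counted from the reactant at its lowest located minimum. The saddle point and the minima on both sides were optimised at that level, and every other level named below is a single point on those structures.

How high is the climb for this hydrogen transfer, and how does the number depend on the level named with it? For the saddle point and its minima, the barrier in electronic energy above the reactant at its lowest located minimum in the gas phase, always with the saddle point and the minima on both sides as optimised at B3LYP-D3(BJ)/def2-SVP, comes to 43.5 kcal/mol at B3LYP-D3(BJ)/def2-SVP, 41.8 kcal/mol at PBE0-D3(BJ)/def2-TZVP, 45.2 kcal/mol at ωB97X-D/def2-SVP and 45.5 kcal/mol at ωB97X-D/def2-TZVP.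

Is there any energy to be won between two dienes that differ in where the double bonds stand against the cyclopropyl group? At the geometry's own level the calculation returns a reaction energy in electronic energy between the separate, relaxed molecules of the two sides at B3LYP-D3(BJ)/def2-SVP in the gas phase that comes to 0.6 kcal/mol. Next stands a reaction energy in electronic energy between the separate, relaxed molecules of the two sides at PBE0-D3(BJ)/def2-TZVP//B3LYP-D3(BJ)/def2-SVP in the gas phase that comes to 0.5 kcal/mol. The third level has a reaction energy in electronic energy between the separate, relaxed molecules of the two sides at ωB97X-D/def2-SVP//B3LYP-D3(BJ)/def2-SVP in the gas phase that comes to 0.7 kcal/mol. The fourth has a reaction energy in electronic energy between the separate, relaxed molecules of the two sides at ωB97X-D/def2-TZVP//B3LYP-D3(BJ)/def2-SVP in the gas phase that comes to 0.4 kcal/mol.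

What is each shift of the barrier against the geometry's own level? To begin, in electronic energy in the gas phase, the change from B3LYP-D3(BJ)/def2-SVP to PBE0-D3(BJ)/def2-TZVP//B3LYP-D3(BJ)/def2-SVP lowers the barrier, counted from the reactant at its lowest located minimum, by 1.7 kcal/mol. Then, in electronic energy in the gas phase, the change from B3LYP-D3(BJ)/def2-SVP to ωB97X-D/def2-SVP//B3LYP-D3(BJ)/def2-SVP raises the barrier, counted from the reactant at its lowest located minimum, by 1.6 kcal/mol. Finally, in electronic energy in the gas phase, the change from B3LYP-D3(BJ)/def2-SVP to ωB97X-D/def2-TZVP//B3LYP-D3(BJ)/def2-SVP raises the barrier, counted from the reactant at its lowest located minimum, by 2.0 kcal/mol.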